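Let us begin with the frontier orbitals of the two molecules on the board, `CC[C:3]#[N+:5][CH2-:4].CC(C)(Br)[CH:1]=[O:2]>>CC[C:3]1=[N:5][CH2:4][O:2][C@H:1]1C(C)(C)Br`. Partner A is `[CH2-:4][N+:5]#[C:3]CC`, which bears C3, C4 and N5, and partner B is `CC(C)(Br)[CH:1]=[O:2]`, which bears C1 and O2. Partner A brings the HOMO of partner A at -5.3 eV at B3LYP-D3(BJ)/def2-SVP and the LUMO of partner A at -0.1 eV at B3LYP-D3(BJ)/def2-SVP. Partner B brings the HOMO of partner B at -7.3 eV at B3LYP-D3(BJ)/def2-SVP and the LUMO of partner B at -1.6 eV at B3LYP-D3(BJ)/def2-SVP. We can pair these orbitals in two ways, the occupied orbital of one partner with the empty orbital of the other. Which pairing has the smaller gap? The gap from the HOMO of partner B to the LUMO of partner A at B3LYP-D3(BJ)/def2-SVP, 7.2 eV, is larger than the gap from the HOMO of partner A to the LUMO of partner B at B3LYP-D3(BJ)/def2-SVP, 3.7 eV.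

Now we turn from the orbitals to the drawing itself.

The step drawn here, read from left to right, is a 1,3-dipolar cycloaddition of a nitrile ylide to a carbonyl group.

Let us read the atoms one at a time. C3 carries an ethyl group and is joined to N5, and N5 is joined to C4, the methylene end. As drawn, N5 bears a formal positive charge and C4 a formal negative charge. C1 is the aldehyde carbon, and its neighbour is a carbon with a bromine and two methyl groups. Two bonds form: C3-C1 and C4-O2. The product is a ring of five atoms, with neither formal charge left on it. C1-O2 drops to a single bond, and C3-N5 drops from a triple to a double bond. C4-N5 is drawn single on both sides, and we leave its computed order for the moment. What does the saddle point look like, and where does the step end?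

In the optimised structure we find C3-C1 at 2.11 Å and C4-O2 at 2.53 Å at the transition state. Before we go on to bonding and charge, bond orders are Wiberg bond orders in the IAO basis and charges are IAO charges, at B3LYP-D3(BJ)/def2-SVP. Which of the two new bonds has come further? At the transition state, C4-O2 is less advanced than C3-C1. In numbers, C3-C1 stands at 31% of its change in bond order at the transition state, and C4-O2 stands at 11% of its change in bond order. Two of the bonds already present stand at C1-O2 with a bond order of 1.60 and C4-N5 with a bond order of 1.61. Where does this point lie between the two ends of the path? The two forming bonds have made 21% of their change in bond order on average, and this is an early transition state.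

Which partner gives up charge on the way there? Partner A has given up 0.31 e of charge at the transition state. On the oxygen of partner B we set a charge of -0.42 e on O2 at the reactant end of the path beside a charge of -0.51 e on O2 at the transition state.

How high is the barrier, then? Unless something else is named, an energy here is an electronic energy at ωB97M-V/def2-TZVP on geometries from B3LYP-D3(BJ)/def2-SVP in the gas phase, and a barrier is counted from the separated molecules. For this step the calculation gives a barrier of -4.5 kcal/mol in electronic energy above the separated molecules at ωB97M-V/def2-TZVP//B3LYP-D3(BJ)/def2-SVP in the gas phase. Beside that figure stands a barrier of 1.2 kcal/mol in electronic energy above the complex of the two partners at ωB97M-V/def2-TZVP//B3LYP-D3(BJ)/def2-SVP in the gas phase. The separated molecules first bind to a complex that lies 5.7 kcal/mol below them; the saddle point lies above that complex and below the separated molecules: hence the minus sign. And where does the step end? The ring closes with a -64.8 kcal/mol reaction energy in electronic energy between the separate, relaxed molecules of the two sides at ωB97M-V/def2-TZVP//B3LYP-D3(BJ)/def2-SVP in the gas phase.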